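`CC(C)/[CH:1]=[S+:6]/[O-:5].CS(=O)(=O)[C:2](C)=[CH2:4]`

Two bonds have to be made here, C1-C4 and O5-C2, and you can read them off the reaction as drawn: `CC(C)/[CH:1]=[S+:6]/[O-:5].CS(=O)(=O)[C:2](C)=[CH2:4]>>CC(C)[C@H:1]1[S:6][O:5][C@:2](C)(S(C)(=O)=O)[CH2:4]1`. The step drawn here, read from left to right, is a 1,3-dipolar cycloaddition of a sulfine (a thiocarbonyl oxide) to an alkene. Start with the left side. In `CC(C)/[CH:1]=[S+:6]/[O-:5]`, C1 carries an isopropyl group and one hydrogen and is doubly bonded to S6. S6 in turn is bonded to O5, with the formal plus charge on S6 and the formal minus charge on O5. In `[CH2:4]=[C:2](C)S(C)(=O)=O`, C2 carries a methyl group and a methylsulfonyl group and is doubly bonded to C4, a methylene end. What has to give way? C1-S6 drops to a single bond, and C4-C2 drops to a single bond. S6-O5 is drawn as a single bond on both sides of the arrow.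

Now the right side. The drawn product `CC(C)[C@@H:1]1[CH2:4][C@@:2](C)(S(C)(=O)=O)[O:5][S:6]1` holds a ring of five atoms: C1, S6, O5, C2 and C4, in that order around the ring, with C4 joined back to C1. C2 now bears O5, C4, its methyl group and the sulfonyl sulfur. C1 bears S6, C4, its isopropyl group and its hydrogen.

Now for the path itself. To read the energies, note that barriers are counted from the complex of the two partners; unless something else is named they are given in electronic energy, in the gas phase, at B3LYP-D3(BJ)/def2-SVP. Note too that the bond orders are of Wiberg's kind, in the IAO basis. Put your eye on the pair C1 and C4 and on the pair O5 and C2. In the calculation, 1% into the stretch of the path in which the bonds change, the electronic energy at B3LYP-D3(BJ)/def2-SVP in the gas phase stands at 7.6 kcal/mol above the complex of the two partners; C1-C4 is 2.65 Å long (bond order 0.07), O5-C2 is 2.67 Å long (0.05).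

Where does the transition state lie? The transition state lies at 43% of the stretch of the path in which the bonds change, and judged by how far the bond changes have come, the transition state is early. How high is it? The calculation gives a barrier of 15.4 kcal/mol in electronic energy above the complex of the two partners at B3LYP-D3(BJ)/def2-SVP in the gas phase. Right beside it stands a barrier of 22.5 kcal/mol in electronic energy above the complex of the two partners at ωB97M-V/def2-TZVP//B3LYP-D3(BJ)/def2-SVP in the gas phase.

Do the bonds change together or one after the other? Along the path the bonds change in one stage. Which of the two new bonds has come further at the transition state? C1-C4 is further along than O5-C2 at the transition state. And where does each of them reach half of its change? C1-C4 reaches half of its change at 48% of the stretch of the path in which the bonds change, and O5-C2 reaches half of its change at 62% of that stretch.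

Now look at C1-C4 and O5-C2 once more, at the transition state. On the computed path, 43% into the stretch of the path in which the bonds change, the electronic energy at B3LYP-D3(BJ)/def2-SVP in the gas phase stands at 15.4 kcal/mol above the complex of the two partners; C1-C4 is 2.13 Å long (bond order 0.43), O5-C2 is 2.26 Å long (0.26). The point at 43% of that stretch is not the path's end: its energy stands 52.6 kcal/mol above the minimum at the product end of the path. The calculation finds a -37.2 kcal/mol reaction energy in electronic energy between the minima at the two ends of the path at B3LYP-D3(BJ)/def2-SVP in the gas phase. The def2-SVP basis is too small for the bonds of oxidised sulfur. This step's reaction energy is better taken from ωB97M-V/def2-TZVP, which on the same geometries gives -30.0 kcal/mol.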